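Which bonds have to be made and broken in `COC(OC)[C:6](=[O:8])[CH2:4][SiH:7](C)C>>COC(OC)[C:6]([O:8][SiH:7](C)C)=[CH2:4]`?

One bond has to be made, Si7-O8, and one has to be broken, Si7-C4. The step drawn here, read from left to right, is a 1,3-shift of a silyl group from carbon to oxygen.

Take the reactant atom by atom. It is a ketone whose carbonyl carbon is C6, double-bonded to O8. C6 has two carbon neighbours. One is the unlabelled carbon of a dimethoxymethyl group, which carries one hydrogen and two methoxy groups. The other is C4, a methylene carbon with two hydrogens. The remaining neighbour of C4 is silicon: Si7 bears one hydrogen and two methyl groups, and its fourth bond is the one to C4. O8 is joined to C6 alone and has no bond to silicon in the reactant. Follow the chain from Si7 through C4 and C6 to O8: these four atoms carry every change in the step, and the two carbons lie between the silicon and the oxygen.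

Two bond orders change along that chain as well. C4-C6 rises to a double bond, and C6-O8 drops to a single bond. None of the bonds of the dimethoxymethyl group changes.

The product is the silyl enol ether `[CH2:4]=[C:6]([O:8][SiH:7](C)C)C(OC)OC`. New in it are the Si7-O8 bond and the C4-C6 double bond: O8 now bears silicon, C4 is a methylene end, and Si7 keeps its hydrogen and its two methyl groups.

Counted from the reactant at its lowest located minimum: electronic energies, gas phase, geometries from B3LYP-D3(BJ)/def2-SVP throughout. 38.4 kcal/mol at B3LYP-D3(BJ)/def2-SVP, 35.8 kcal/mol at B3LYP-D3(BJ)/def2-TZVP: this step's barrier moves by -2.6 kcal/mol between the two. Among the 83 steps of its class computed alike the median move is -1.6 kcal/mol; between -2.1 kcal/mol and -1.2 kcal/mol lie eight of ten: this step lies under the lower end of that span. In eight of ten or more of these steps the class's median, added to the barrier at B3LYP-D3(BJ)/def2-SVP, gave the barrier at B3LYP-D3(BJ)/def2-TZVP to within 0.5 kcal/mol: on a next step of the class computed alike allow for that much. For this step the sum is 36.8 kcal/mol and the barrier at B3LYP-D3(BJ)/def2-TZVP 35.8 kcal/mol: 1.0 kcal/mol apart, outside the allowance; with nothing added the two barriers lie 2.6 kcal/mol apart; this step is itself among the 83 steps counted.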